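We start with what sits on the reacting atoms in this drawing: `O=[c:9]1[o:6][n:4][c:2](-[c:8]2ccc(-c3ccncc3)s2)[o:1]1>>O=[C:9]=[O:6].c1cc(-c2cc[c:8]([N:4]=[C:2]=[O:1])s2)ccn1`. C2 carries the thiophene ring through C8, and that ring bears a pyridyl group at its far end. C2 also stands in a five-membered ring, bonded to N4 and O1. O6 links N4 to C9, and C9 carries the carbonyl oxygen outside the ring. Reading across, we see that C8-N4 forms and that C8-C2, N4-O6 and C9-O1 break.

The step drawn here, read from left to right, is a loss of carbon dioxide from a dioxazolone to an isocyanate (the Lossen type).

From the structures one would expect the cleavage of N4-O6 to govern the barrier. The forecaster reasoned that this bond should be weak and that the departing carbon dioxide should activate it further. The forecaster argued that the thiophene carbon C8 should migrate well and that it should donate into the electron-deficient nitrogen. The forecaster expected this concerted migration to spare the step the climb of a route through a free nitrene. From the two products one would expect a strongly negative reaction energy. The forecaster reasoned that carbon dioxide and a conjugated isocyanate should outweigh the ring and its weak nitrogen-oxygen bond.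

Now we ask how high the saddle point stands, and we fix our terms: the level is ωB97M-V/def2-TZVP//B3LYP-D3(BJ)/def2-SVP in the gas phase, the energies are given in electronic energy and a barrier is counted from the reactant at its lowest located minimum, unless something else is named. The calculation finds a barrier of 44.2 kcal/mol at ωB97M-V/def2-TZVP//B3LYP-D3(BJ)/def2-SVP in the gas phase, in electronic energy, above the reactant at its lowest located minimum. The blind forecast of 33.0 kcal/mol for the barrier in electronic energy above the reactant at its lowest located minimum at ωB97M-V/def2-TZVP//B3LYP-D3(BJ)/def2-SVP in the gas phase lies 11.2 kcal/mol under the calculated value.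

Now we change the kind of energy. Even in its lowest vibrational state a molecule keeps some energy in its vibrations. With that term we have a barrier of 41.2 kcal/mol at ωB97M-V/def2-TZVP//B3LYP-D3(BJ)/def2-SVP in the gas phase, in electronic energy with zero-point energy, above the reactant at its lowest located minimum. Next on the board comes a barrier of 41.8 kcal/mol at ωB97M-V/def2-TZVP//B3LYP-D3(BJ)/def2-SVP in the gas phase, in enthalpy, above the reactant at its lowest located minimum. Moving on, we write a barrier of 40.2 kcal/mol at ωB97M-V/def2-TZVP//B3LYP-D3(BJ)/def2-SVP in the gas phase, in free energy (harmonic, 1 atm), above the reactant at its lowest located minimum. Giving the low modes their own treatment, we get a barrier of 40.4 kcal/mol at ωB97M-V/def2-TZVP//B3LYP-D3(BJ)/def2-SVP in the gas phase, in free energy (low modes after Grimme, 1 atm), above the reactant at its lowest located minimum. Then we change the standard state and write a barrier of 40.2 kcal/mol at ωB97M-V/def2-TZVP//B3LYP-D3(BJ)/def2-SVP in the gas phase, in free energy (harmonic, 1 M), above the reactant at its lowest located minimum.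

Now we keep the geometries and change the method. On the geometries optimised at B3LYP-D3(BJ)/def2-SVP, the saddle point's and those of the minima on both sides, the barrier in electronic energy above the reactant at its lowest located minimum in the gas phase comes to 40.8 kcal/mol at B3LYP-D3(BJ)/def2-SVP, 36.8 kcal/mol at B3LYP-D3(BJ)/def2-TZVP, 48.9 kcal/mol at M06-2X/def2-TZVP, 45.7 kcal/mol at PBE0-D3(BJ)/def2-TZVP and 44.2 kcal/mol at ωB97M-V/def2-TZVP.

We put the continuum around the molecule last. Acetonitrile comes up on the board: the barrier, counted from the reactant at its lowest located minimum, moves by 0.6 kcal/mol on the way from the gas phase into the SMD (solvation model based on density) continuum model of acetonitrile, at B3LYP-D3(BJ)/def2-SVP, in electronic energy: the two values count as about the same. Turning to toluene, the barrier, counted from the reactant at its lowest located minimum, moves by 0.3 kcal/mol on the way from the gas phase into the SMD (solvation model based on density) continuum model of toluene, at B3LYP-D3(BJ)/def2-SVP, in electronic energy: the two values count as about the same.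

That leaves the place where the step leads. The path has a reaction energy of -39.3 kcal/mol at ωB97M-V/def2-TZVP//B3LYP-D3(BJ)/def2-SVP in the gas phase, in electronic energy, between the minima at the two ends of the path. The separate molecules show a reaction energy of -36.1 kcal/mol at ωB97M-V/def2-TZVP//B3LYP-D3(BJ)/def2-SVP in the gas phase, in electronic energy, between the separate, relaxed molecules of the two sides. The blind forecast of -60.0 kcal/mol for the reaction energy in electronic energy between the separate, relaxed molecules of the two sides at ωB97M-V/def2-TZVP//B3LYP-D3(BJ)/def2-SVP in the gas phase lies 23.9 kcal/mol under the calculated value.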